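`C[C:5](C)=[O+:9][O-:3].COC(C[OH:4])OC>>COC(C[O:4][C:5](C)(C)[O:9][OH:3])OC`

`C[C:5](C)=[O+:9][O-:3].Fc1cccc(C[OH:4])c1>>C[C:5](C)([O:9][OH:3])[O:4]Cc1cccc(F)c1`

The two reactions shown share their class: either one, taken from left to right as drawn, is an addition of the O-H bond of a single water or alcohol molecule across a carbonyl oxide, computed in the gas phase.

The single change between the two reactions is the group on the methylene carbon of the alcohol: the dimethoxymethyl member, drawn first, has there a carbon bearing two methoxy groups, and the 3-fluorophenyl member, drawn second, has there a benzene ring with fluorine meta to the point of attachment. In both members the left-hand side holds two separate molecules. One is the carbonyl oxide, whose C5 bears two methyl groups and is double-bonded to O9, with a formal positive charge on O9 and a formal negative charge on the terminal O3. The other is the alcohol, in which O4 is bound to the methylene carbon and to H4. The right-hand side holds one molecule with no formal charges. It has two new bonds, C5-O4 and O3-H4; the bond O4-H4 is gone, and C5-O9 drops to a single bond. The changed group stands on none of the atoms whose bonds change. On each side it is attached to the methylene carbon next to O4, and that carbon separates it from O4; on the right-hand side, O4 links this arm to C5.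

Both reaction energies are defined alike: the difference between the separate, relaxed molecules of the two sides, with the left-hand side subtracted; the structures of reactants and products were optimised once, in the gas phase, and both media use them; only the medium changes; the reaction energies stay electronic and at B3LYP-D3(BJ)/def2-SVP; a difference of 1.0 kcal/mol or less is too close to call; above that, the lower reaction energy is the more negative or less positive one.

In the gas phase the dimethoxymethyl member shows a reaction energy of -46.1 kcal/mol, the 3-fluorophenyl member one of -44.0 kcal/mol, so that the dimethoxymethyl member lies 2.1 kcal/mol lower.

For the reaction energy in a conductor-like polarizable continuum model of toluene the calculation returns -42.8 kcal/mol for the dimethoxymethyl member and -39.8 kcal/mol for the 3-fluorophenyl member, so that the dimethoxymethyl member lies 3.0 kcal/mol lower.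

Run the 3-fluorophenyl member's reaction forwards and the dimethoxymethyl member's backwards, on paper: the energy of that exchange is the 3-fluorophenyl member's reaction energy less the dimethoxymethyl member's.

From the gas phase to the conductor-like model of toluene, +3.3 kcal/mol is the shift of the dimethoxymethyl member's reaction energy and +4.2 kcal/mol that of the 3-fluorophenyl member's; that takes the difference from +2.1 kcal/mol to +3.0 kcal/mol: a change of 0.9 kcal/mol.

Within the class (132 counted pairs from 95 reactions), by size, reaction energies shift by 3.6 kcal/mol in the median and differences change by 0.3 kcal/mol; eight in ten differences change by no more than 0.7 kcal/mol; a lower member can be named in the gas phase in 87 pairs: in the conductor-like model of toluene the same member is lower in 81, the other in none, and the call is too close in 6; this pair is part of that count.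

In the case of one more pair from this class, carry the difference in the gas phase over unchanged; eight times out of ten the difference in the conductor-like model of toluene lies within 0.7 kcal/mol of that; the ranking is kept in 81 of 87 ranked pairs; single reaction energies are shifted at least twice as much, 3.6 kcal/mol against 0.3 kcal/mol in the median; what is measured is the change of medium, not the error of the continuum model.

This pair: a change of 0.9 kcal/mol in the difference, outside the 0.7 kcal/mol that covers eight pairs in ten; the ranking is the same both times: the dimethoxymethyl member lies lower in the gas phase and in the conductor-like model of toluene.

How often such an estimate holds was counted on some computed cases of the class; for further cases it may hold less often.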